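Notes on the pair, the 3-furyl member first: `c1cc([N+:7](=[CH2:5])[CH-:2][C:10]2=[C:3]([CH3:4])CCC2)co1>>c1cc([N:7]([CH3:5])/[CH:2]=[C:10]2/CCC[C:3]2=[CH2:4])co1` Then the cyclopropyl member: `C1C[C:10]([CH-:2][N+:7](C2CC2)=[CH2:5])=[C:3]([CH3:4])C1>>C1C/[C:10](=[CH:2]/[N:7](C2CC2)[CH3:5])[C:3](=[CH2:4])C1`

The pair shown is made of two reactions of a single class: each time, from left to right as drawn, a [1,6] shift of hydrogen from a methyl group, cis to the dipole on the far carbon of the vinyl group, to the methylene end of a vinyl azomethine ylide, giving an N-methyl-1-aminodiene.

Same in both: the atom labels, the five-membered carbon ring that holds C3 and C10, and every bond change, which I write down once for the two. Left-hand side of the 3-furyl member and of the cyclopropyl member: the ylide, with a formal plus charge on N7 and a formal minus charge on C2. N7 is double-bonded to the methylene carbon C5 and single-bonded to C2. C2 is bonded to C10, C10 is double-bonded to C3, and C3 carries the methyl carbon C4, which holds H4. Right-hand side: an uncharged amine with a methyl group on N7 and an exocyclic methylene on C3. H4-C5 forms and H4-C4 breaks. N7-C5 drops to a single bond, C10-C2 rises to a double bond, C3-C10 drops to a single bond, and C4-C3 rises to a double bond. The changed group is the one on N7, on both sides: the 3-furyl ring in the 3-furyl member, the cyclopropyl ring in the cyclopropyl member. Each is joined through a ring carbon directly to N7, an atom whose bonds change.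

Reactants and products keep their gas-phase structures, and the solvent model is applied to these in a single-point calculation; reaction energies are ranked with their signs, the more negative being the lower, and not ranked at 1.0 kcal/mol or less apart; only the medium changes; the reaction energies stay electronic and at B3LYP-D3(BJ)/def2-SVP; a reaction energy is, for both members, the difference between the reactant and the product, each at its lowest located minimum, left-hand side subtracted from right-hand side.

In the gas phase the 3-furyl member shows a reaction energy of -24.2 kcal/mol, the cyclopropyl member one of -21.6 kcal/mol; the two differ by 2.6 kcal/mol, with the 3-furyl member the lower.

In a conductor-like polarizable continuum model of toluene the reaction energy of the 3-furyl member is -24.5 kcal/mol and that of the cyclopropyl member -21.2 kcal/mol, so that the 3-furyl member lies 3.3 kcal/mol lower.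

Subtracting the 3-furyl member's reaction energy from the cyclopropyl member's gives the energy of a formal exchange: the cyclopropyl member's reaction forwards, the 3-furyl member's backwards.

Between the gas phase and the conductor-like model of toluene the shifts in reaction energy are -0.3 kcal/mol for the 3-furyl member, +0.4 kcal/mol for the cyclopropyl member; with its sign, the difference is +2.6 kcal/mol before and +3.3 kcal/mol after the change, 0.7 kcal/mol apart.

From 63 reactions of this class 58 pairs were formed and counted: signs aside, the median is 0.4 kcal/mol for a reaction energy's shift and 0.7 kcal/mol for a difference's change, and 1.0 kcal/mol bounds the change in eight pairs out of ten; a lower member can be named in the gas phase in 51 pairs: in the conductor-like model of toluene the same member is lower in 51, the other in none, and the call is too close in none; this pair was itself counted for the class.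

If a further pair from the class is to be judged, the difference in the conductor-like model of toluene can be put equal to the one in the gas phase, a rule that is off by 1.0 kcal/mol or less eight times out of ten; the ranking is kept in 51 of 51 ranked pairs; here the difference is no steadier than a single reaction energy, whose median shift is 0.4 kcal/mol against 0.7 kcal/mol; whether the continuum model is right in itself, these counts do not say.

In this pair the difference changes by 0.7 kcal/mol, within the rule's 1.0 kcal/mol; in the gas phase as in the conductor-like model of toluene, the lower reaction energy belongs to the 3-furyl member.

How often such an estimate holds was counted on some computed cases of the class; for further cases it may hold less often.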